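Start with the groups on the reacting atoms, as drawn: `C/[N+:5]([CH2-:4])=[CH:8]/C.C/[CH:3]=[CH:2]\CC#N>>C[N:5]1[CH2:4][C@@H:2](CC#N)[C@@H:3](C)[C@H:8]1C`. In the left-hand molecule, `[CH2-:4]/[N+:5](C)=[CH:8]\C`, N5 carries a methyl group and the formal plus charge. On one side of N5 stands C4, a methylene end with the formal minus charge and two hydrogens. On the other side stands C8, joined to N5 by the double bond, with one hydrogen and a methyl group. In the right-hand molecule, `C/[CH:3]=[CH:2]\CC#N`, the double bond runs between C2 and C3. C3 bears a methyl group, and C2 bears a cyanomethyl arm, a methylene with the cyano group on it. As drawn, from left to right, this step is a 1,3-dipolar cycloaddition of an azomethine ylide to an alkene.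

The product, `C[C@@H:3]1[C@H:2](CC#N)[CH2:4][N:5](C)[C@@H:8]1C`, is a ring of five atoms: N5, C4, C2, C3 and C8. Two bonds form, C8-C3 and C4-C2. C3-C2 drops to a single bond, and so does C8-N5. Reading round the ring, the two methyl-bearing carbons C3 and C8 end up as neighbours, and C2, with the cyanomethyl arm, ends up next to the methylene C4. The drawing shows three stereocentres, at C2, C3 and C8. The transition state in this calculation is the exo one, with the reacting atoms in a ring of five atoms.

The bond orders are of Wiberg's kind, in the IAO basis. For the energies, unless something else is named, barriers are counted from the complex of the two partners and given in electronic energy, in the gas phase, at B3LYP-D3(BJ)/def2-SVP.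

The atoms to watch are C8 and C3, and C4 and C2, and the point at 2% of the stretch of the path in which the bonds change has an electronic energy at B3LYP-D3(BJ)/def2-SVP in the gas phase of 1.4 kcal/mol above the complex of the two partners, with 2.83 Å for C8-C3 (bond order 0.08), 2.85 Å for C4-C2 (0.09).

Where does the transition state lie? The transition state comes at 34% of the stretch of the path in which the bonds change. How far have the bonds changed by then? Judged by how far the bond changes have come at the transition state, 24% on average (under 40% early, over 60% late), the transition state is early; the per cent of the stretch says where it lies on the way, which is another measure. And how high does it stand? The calculation puts the climb at a barrier of 3.9 kcal/mol at B3LYP-D3(BJ)/def2-SVP in the gas phase, in electronic energy, above the complex of the two partners. Beside it stands a barrier of 6.0 kcal/mol at ωB97M-V/def2-TZVP//B3LYP-D3(BJ)/def2-SVP in the gas phase, in electronic energy, above the complex of the two partners.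

Which of the two new bonds has come further at that point? At the transition state, C8-C3 and C4-C2 are about equally far along. Do they change together or one after the other? Along the path C8-C3 and C4-C2 change together. Along the path the bonds change in one stage.

Turn again to the atoms C8, C3, C4 and C2, where the point at 48% of the stretch of the path in which the bonds change has an electronic energy at B3LYP-D3(BJ)/def2-SVP in the gas phase of 1.9 kcal/mol above the complex of the two partners, with 2.30 Å for C8-C3 (bond order 0.43), 2.32 Å for C4-C2 (0.43). The point at 48% of that stretch is not the path's end: its energy stands 57.7 kcal/mol above the minimum at the product end of the path. The step as a whole comes to a reaction energy of -55.8 kcal/mol at B3LYP-D3(BJ)/def2-SVP in the gas phase, in electronic energy, between the minima at the two ends of the path.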